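The bonds to make and break can be read from the drawing: `C=C[C:5]([CH:2]=[CH2:8])=[O:1].C[C:3]1=[CH:4]C1>>C=C[C:5]1=[CH:2][CH2:8][C@H:4]2C[C@@:3]2(C)[O:1]1`. The step drawn here, read from left to right, is a hetero-Diels-Alder reaction of a heterodiene with an alkene. Two new bonds have to be made, C8-C4 and O1-C3, and no bond has to be cut outright. Two molecules stand on the left. One is divinyl ketone, a carbonyl group flanked by two vinyl groups. Its reacting chain runs O1, C5, C2, C8, with C8 as the methylene end of one vinyl group, and the other vinyl group sits on C5. The second molecule is methylcyclopropene, a three-membered carbon ring with its double bond between C3 and C4. C3 carries the methyl group, C4 carries a hydrogen, and the third ring atom is a methylene. C5-O1 drops to a single bond, C8-C2 drops to a single bond, and C4-C3 drops to a single bond. C2-C5 rises to a double bond. One molecule stands on the right, a bicyclic enol ether. O1, C5, C2, C8, C4 and C3 make a ring of six atoms, and a three-membered ring shares the C4-C3 edge with it. C8 is now a methylene between C2 and C4. A reaction energy is the difference between the separate, relaxed molecules of the two sides; the energies are electronic, in the gas phase; the geometries come from B3LYP-D3(BJ)/def2-SVP and stay the same at both levels. The reaction energy of this step is -50.4 kcal/mol at B3LYP/def2-SVP, -57.2 kcal/mol at B3LYP-D3(BJ)/def2-SVP: the reaction energy shifts by -6.8 kcal/mol. Within the class, over 174 counted steps, the shift has a median of -6.8 kcal/mol, eight of ten from -8.8 kcal/mol to -5.6 kcal/mol; this step is among those counted and lies inside that span. With a further step of this class in hand, take 6.8 kcal/mol off its reaction energy at B3LYP/def2-SVP to estimate the one at B3LYP-D3(BJ)/def2-SVP, allowing 2.0 kcal/mol, that span's farthest reach from its median; it is the shift's spread that the margin measures: how near either level comes to the true value is another matter. On this step -50.4 kcal/mol less 6.8 kcal/mol gives -57.2 kcal/mol, which is the value computed at B3LYP-D3(BJ)/def2-SVP to the tenth.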